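Start with the reaction as drawn and read off what sits on each reacting atom: `FC(F)(F)[C:8]#[N+:9][O-:2].COC(=O)[C:7](F)=[CH2:6]>>COC(=O)[C@:7]1(F)[O:2][N:9]=[C:8](C(F)(F)F)[CH2:6]1`. As drawn, from left to right, this step is a 1,3-dipolar cycloaddition of a nitrile oxide to an alkene.

What do you find on the left? In the nitrile oxide, C8 carries a trifluoromethyl group and is triply bonded to N9; N9 bears the positive formal charge, and O2, bonded to N9, bears the negative one. In the alkene, C7 carries a fluorine and a methyl ester group, and C6, the other end of the double bond, is a methylene end with two hydrogens. And on the right? You see one neutral molecule with a five-membered ring of O2, N9, C8, C6 and C7. Which bonds are new? C8-C6 forms, joining the carbon of the nitrile oxide to the methylene end, and O2-C7 forms, joining the oxygen to the carbon with the fluorine. Which are gone? Two bonds form here and none breaks: C6-C7 drops to a single bond, and C8-N9 drops to a double bond. What does C7 hold on the right? C7 is a stereocentre, with fluorine, the ester carbon, O2 and C6 as its four neighbours, and the product is drawn as one of its two mirror forms.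

Each reaction energy is taken between the separate, relaxed molecules of the two sides; the energies are electronic, in the gas phase; one set of geometries, optimised at B3LYP-D3(BJ)/def2-SVP, serves both levels. From B3LYP-D3(BJ)/def2-SVP to B3LYP-D3(BJ)/def2-TZVP this step's reaction energy goes from -51.6 kcal/mol to -47.6 kcal/mol; that is a shift of +4.0 kcal/mol. Within the class, over 1,539 counted steps, the shift has its median at +4.4 kcal/mol; +3.3 kcal/mol to +5.6 kcal/mol holds eight of ten; among those counted, this step lies inside that span. For a further step in this class, add 4.4 kcal/mol to its reaction energy at B3LYP-D3(BJ)/def2-SVP to estimate the one at B3LYP-D3(BJ)/def2-TZVP, give or take 1.2 kcal/mol, as far as that span reaches from the median; such a margin covers the move from one level to the other and says nothing of the error left at the second. This step by the rule: -51.6 kcal/mol plus 4.4 kcal/mol comes to -47.2 kcal/mol, against -47.6 kcal/mol at B3LYP-D3(BJ)/def2-TZVP, 0.4 kcal/mol away, inside the margin. B3LYP-D3(BJ)/def2-TZVP puts this step's reaction energy too high: on the same geometries ωB97M-V/def2-TZVP gives -60.1 kcal/mol.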